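Student: When someone quotes "the barrier" for this rearrangement, which number do they mean?

Tutor: Look at the structures before any number. The reactant is `C/[CH:7]=[CH:5]\[CH2:1][O:3]/[CH:8]=[CH:9]/OC(F)(F)F`. The oxygen O3 links two fragments. On one side stands the methylene carbon C1, joined to C5, which is double-bonded to C7, and C7 carries a methyl group on the same side of the double bond as C1. On the other side O3 is joined to C8, which is double-bonded to C9, and C9 carries a trifluoromethoxy group. The product is `C[C@H:7]([CH:5]=[CH2:1])[C@H:9](OC(F)(F)F)[CH:8]=[O:3]`. Comparing the two drawings, C9-C7 forms and O3-C1 breaks. C8-O3 rises to a double bond, the aldehyde carbonyl, and C1-C5 rises to a double bond as well. C9-C8 drops to a single bond, and C5-C7 drops to a single bond. At the transition state the reacting atoms form a ring of six atoms, in a boat shape.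

A forecaster who saw only the structures reasoned that the oxygen on C9 could help the transition state, but that the trifluoromethyl group would weaken that help. It reasoned that the cis methyl group should sit more comfortably in a boat than in a chair. The forecaster thought the boat would still pay for eclipsing in the ring and for a poor alignment of the fragment orbitals. For the reaction energy, the forecaster reasoned that the new carbonyl should make the step clearly downhill. It thought the gain would be tempered by the alkoxy group next to the aldehyde and by the conjugation of the two oxygens in the reactant.

Now the convention: what follows is electronic energy at ωB97M-V/def2-TZVP on geometries from B3LYP-D3(BJ)/def2-SVP in the gas phase wherever nothing else is named, with each barrier counted from the reactant at its lowest located minimum. For this saddle point the calculation gives a barrier in electronic energy above the reactant at its lowest located minimum at ωB97M-V/def2-TZVP//B3LYP-D3(BJ)/def2-SVP in the gas phase that comes to 37.4 kcal/mol. The blind forecast of 31.0 kcal/mol for the barrier in electronic energy above the reactant at its lowest located minimum at ωB97M-V/def2-TZVP//B3LYP-D3(BJ)/def2-SVP in the gas phase lies 6.4 kcal/mol under the calculated value. Across the whole step there is a reaction energy of -19.9 kcal/mol in electronic energy between the separate, relaxed molecules of the two sides at ωB97M-V/def2-TZVP//B3LYP-D3(BJ)/def2-SVP in the gas phase. On that second quantity, the blind forecast of -17.0 kcal/mol for the reaction energy in electronic energy between the separate, relaxed molecules of the two sides at ωB97M-V/def2-TZVP//B3LYP-D3(BJ)/def2-SVP in the gas phase lies 2.9 kcal/mol over the calculated value.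

The starting point of the count can also be another one. Counting from where the path itself ends yields a barrier in electronic energy above the minimum at the reactant end of the path at ωB97M-V/def2-TZVP//B3LYP-D3(BJ)/def2-SVP in the gas phase that comes to 35.8 kcal/mol.

Next, keep the geometries and change the level: with the saddle point and the minima on both sides kept as optimised at B3LYP-D3(BJ)/def2-SVP, the barrier in electronic energy above the reactant at its lowest located minimum in the gas phase comes to 29.6 kcal/mol at B3LYP-D3(BJ)/def2-SVP, 37.8 kcal/mol at M06-2X/6-31G(d), 33.8 kcal/mol at PBE0-D3(BJ)/def2-SVP, 37.4 kcal/mol at ωB97X-D/def2-TZVP and 37.4 kcal/mol at ωB97M-V/def2-TZVP. Taken one by one, set against B3LYP-D3(BJ)/def2-SVP, PBE0-D3(BJ)/def2-SVP//B3LYP-D3(BJ)/def2-SVP raises the barrier, counted from the reactant at its lowest located minimum, by 4.2 kcal/mol, both in electronic energy in the gas phase. Likewise, set against B3LYP-D3(BJ)/def2-SVP, ωB97X-D/def2-TZVP//B3LYP-D3(BJ)/def2-SVP raises the barrier, counted from the reactant at its lowest located minimum, by 7.8 kcal/mol, both in electronic energy in the gas phase. Finally among the levels, set against B3LYP-D3(BJ)/def2-SVP, M06-2X/6-31G(d)//B3LYP-D3(BJ)/def2-SVP raises the barrier, counted from the reactant at its lowest located minimum, by 8.2 kcal/mol, both in electronic energy in the gas phase.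

The medium comes at the end. For acetonitrile, going from the gas phase to the SMD (solvation model based on density) continuum model of acetonitrile at B3LYP-D3(BJ)/def2-SVP, in electronic energy, moves the barrier, counted from the reactant at its lowest located minimum, by 0.4 kcal/mol, which counts as about the same. For toluene, going from the gas phase to the SMD (solvation model based on density) continuum model of toluene at B3LYP-D3(BJ)/def2-SVP, in electronic energy, moves the barrier, counted from the reactant at its lowest located minimum, by 0.2 kcal/mol, which counts as about the same.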